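Look at the molecule on the left of this step: `C[C@H](C[Si](C)(C)C)[c:4]1[n:2][s:1][c:7](=O)[o:9]1>>C[C@H](C[Si](C)(C)C)[C:4]#[N+:2][S-:1].O=[C:7]=[O:9]`. What sits on the reacting atoms? C4 carries the side chain, a stereocentre with a methyl group and a methylene group, and that methylene group bears the trimethylsilyl group. C4 is also bonded to N2 and O9. And C7? It carries the exocyclic oxygen and is bonded to S1 and O9. S1 is joined to N2, so the ring as drawn has five atoms.

What must change? C4-O9 breaks and S1-C7 breaks. On the right, C4-N2 is drawn as a triple bond and C7-O9 as a double bond. The step drawn here, read from left to right, is a loss of carbon dioxide from a 1,3,4-oxathiazol-2-one to a nitrile sulfide.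

Where do the geometries come from? The saddle point and the minima on both sides were optimised at B3LYP-D3(BJ)/def2-SVP, and every other level you meet here is a single point on those geometries. For what comes now, the level is B3LYP-D3(BJ)/def2-SVP in the gas phase and the energies are given in electronic energy, unless something else is named; a barrier is counted from the reactant at its lowest located minimum. You have two questions to keep open: how high is the barrier at each level, and how far does the number differ from level to level?

Begin at the geometry's own level, where the calculation finds a barrier of 32.2 kcal/mol in electronic energy above the reactant at its lowest located minimum at B3LYP-D3(BJ)/def2-SVP in the gas phase. For the whole step you have a reaction energy of 16.3 kcal/mol in electronic energy between the separate, relaxed molecules of the two sides at B3LYP-D3(BJ)/def2-SVP in the gas phase.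

Now keep the functional and change the basis set. What do you get? On the same geometries you have a barrier of 31.5 kcal/mol in electronic energy above the reactant at its lowest located minimum at B3LYP-D3(BJ)/def2-TZVP//B3LYP-D3(BJ)/def2-SVP in the gas phase. The step as a whole comes to a reaction energy of 13.0 kcal/mol in electronic energy between the separate, relaxed molecules of the two sides at B3LYP-D3(BJ)/def2-TZVP//B3LYP-D3(BJ)/def2-SVP in the gas phase. Going from B3LYP-D3(BJ)/def2-SVP to B3LYP-D3(BJ)/def2-TZVP//B3LYP-D3(BJ)/def2-SVP, in electronic energy in the gas phase, moves the barrier, counted from the reactant at its lowest located minimum, by 0.8 kcal/mol, which counts as about the same.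

Next, take a second functional with two basis sets, one after the other. The calculation has a barrier of 39.1 kcal/mol in electronic energy above the reactant at its lowest located minimum at M06-2X/6-31G(d)//B3LYP-D3(BJ)/def2-SVP in the gas phase, beside a reaction energy of 20.7 kcal/mol in electronic energy between the separate, relaxed molecules of the two sides at M06-2X/6-31G(d)//B3LYP-D3(BJ)/def2-SVP in the gas phase. Going from B3LYP-D3(BJ)/def2-SVP to M06-2X/6-31G(d)//B3LYP-D3(BJ)/def2-SVP, in electronic energy in the gas phase, raises the barrier, counted from the reactant at its lowest located minimum, by 6.8 kcal/mol. And with the other basis set? There you find a barrier of 35.8 kcal/mol in electronic energy above the reactant at its lowest located minimum at M06-2X/6-311+G(d,p)//B3LYP-D3(BJ)/def2-SVP in the gas phase, beside a reaction energy of 16.4 kcal/mol in electronic energy between the separate, relaxed molecules of the two sides at M06-2X/6-311+G(d,p)//B3LYP-D3(BJ)/def2-SVP in the gas phase. Going from B3LYP-D3(BJ)/def2-SVP to M06-2X/6-311+G(d,p)//B3LYP-D3(BJ)/def2-SVP, in electronic energy in the gas phase, raises the barrier, counted from the reactant at its lowest located minimum, by 3.6 kcal/mol.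

Two levels remain, and you take them in turn. The first brings a barrier of 38.0 kcal/mol in electronic energy above the reactant at its lowest located minimum at PBE0-D3(BJ)/def2-SVP//B3LYP-D3(BJ)/def2-SVP in the gas phase, with a reaction energy of 22.9 kcal/mol in electronic energy between the separate, relaxed molecules of the two sides at PBE0-D3(BJ)/def2-SVP//B3LYP-D3(BJ)/def2-SVP in the gas phase. Going from B3LYP-D3(BJ)/def2-SVP to PBE0-D3(BJ)/def2-SVP//B3LYP-D3(BJ)/def2-SVP, in electronic energy in the gas phase, raises the barrier, counted from the reactant at its lowest located minimum, by 5.7 kcal/mol. The second brings a barrier of 38.1 kcal/mol in electronic energy above the reactant at its lowest located minimum at ωB97X-D/def2-SVP//B3LYP-D3(BJ)/def2-SVP in the gas phase, with a reaction energy of 19.6 kcal/mol in electronic energy between the separate, relaxed molecules of the two sides at ωB97X-D/def2-SVP//B3LYP-D3(BJ)/def2-SVP in the gas phase. Going from B3LYP-D3(BJ)/def2-SVP to ωB97X-D/def2-SVP//B3LYP-D3(BJ)/def2-SVP, in electronic energy in the gas phase, raises the barrier, counted from the reactant at its lowest located minimum, by 5.9 kcal/mol.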